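Question: for the ring closure `CC(=O)N/[CH:3]=[CH:7]/[CH:1]=[CH:6]\[CH:2]=[CH2:5]>>CC(=O)N[C@H:3]1[CH2:5][CH:2]=[CH:6][CH:1]=[CH:7]1`, follow the reaction along its computed path and say where the transition state lies and how high the barrier is.

The reactant `CC(=O)N/[CH:3]=[CH:7]/[CH:1]=[CH:6]\[CH:2]=[CH2:5]` is an open chain of six carbon atoms drawn with three double bonds, C3-C7, C1-C6 and C2-C5, separated by the single bonds C7-C1 and C6-C2. One end, C3, carries the nitrogen of an acetamide group and one hydrogen. The other end, C5, is an unsubstituted methylene end. The middle double bond, between C1 and C6, is drawn with the two chain arms on the same side, while the double bond next to the nitrogen is drawn with its chain partners on opposite sides. In the product `CC(=O)N[C@H:3]1[CH2:5][CH:2]=[CH:6][CH:1]=[CH:7]1` the two ends are joined, so a six-membered ring has closed, and the acetamide group now stands on a saturated ring carbon that is a stereocentre.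

Reading the two drawings against each other names every change. C5-C3 forms. C2-C6 rises to a double bond, and so does C1-C7. C5-C2 drops to a single bond, as do C6-C1 and C7-C3. No bond breaks outright and no atom leaves the molecule.

Three things are open. Does the path run through one stage or through several? Where on it does the transition state stand? How high is the climb, and how long is the new bond at the top?

On the shape of the path, the path has a single stage. To speak of bond orders a convention is needed: charges are IAO charges and bond orders are Wiberg bond orders in the IAO basis. For the energies, the level is B3LYP-D3(BJ)/def2-SVP in the gas phase and the energies are given in electronic energy, unless something else is named; a barrier is counted from the minimum at the reactant end of the path.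

The place to look is the gap between the two chain ends, C5 and C3, at the top of the path. There, 43% into the stretch of the path in which the bonds change, the electronic energy at B3LYP-D3(BJ)/def2-SVP in the gas phase stands at 17.9 kcal/mol above the minimum at the reactant end of the path; C5-C3 is 2.27 Å long (bond order 0.39). On the location of the saddle point, judged by how far the bond changes have come, the transition state is early. As for the new bond itself, C5-C3 is half changed at 51% of the stretch of the path in which the bonds change.

The height of the path's top is, as a barrier, a barrier of 17.9 kcal/mol in electronic energy above the minimum at the reactant end of the path at B3LYP-D3(BJ)/def2-SVP in the gas phase. A single-point energy on the same geometries yields a barrier of 19.6 kcal/mol in electronic energy above the minimum at the reactant end of the path at ωB97M-V/def2-TZVP//B3LYP-D3(BJ)/def2-SVP in the gas phase.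

What remains is the product end of the stretch, where the same two atoms are to be looked at once again, now as ring neighbours. In the calculation, 96% into the stretch of the path in which the bonds change, the electronic energy at B3LYP-D3(BJ)/def2-SVP in the gas phase stands at 6.4 kcal/mol below the minimum at the reactant end of the path; C5-C3 is 1.68 Å long (bond order 0.93).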